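`Fc1ccc(-c2ccc([C:9]3=[CH:4][C:2](=[O:1])[C:3](=[O:10])[O:8]3)cc2)cc1`

The bonds to watch are O8-C3 and C3-C2, and we put the whole step on the board: `Fc1ccc(-c2ccc([C:9]3=[CH:4][C:2](=[O:1])[C:3](=[O:10])[O:8]3)cc2)cc1>>Fc1ccc(-c2ccc([C:9]([CH:4]=[C:2]=[O:1])=[O:8])cc2)cc1.[C-:3]#[O+:10]`. Both of them break, and the drawing shows no new bond between atoms that were apart. The ring on the left has five atoms. C3 departs with O10 and nothing else, and that pair is the carbon monoxide on the right. The remaining atoms open into a chain that carries the aryl group on C9. In that chain, O8-C9 rises to a double bond, C4-C9 drops to a single bond and C2-C4 rises to a double bond, while in the carbon monoxide C3-O10 rises to a triple bond. As drawn, from left to right, this step is a loss of carbon monoxide from a furan-2,3-dione to an alpha-oxoketene.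

So we have one saddle point between these two ends, and several questions about it. How high is it? From which starting point do we count? How far does the number move when we keep the geometries and change the method? And how far does it move when we surround the molecule with a continuum?

We fix our convention now. Energies are given in electronic energy at ωB97M-V/def2-TZVP//B3LYP-D3(BJ)/def2-SVP in the gas phase, unless something else is named, and a barrier is counted from the reactant at its lowest located minimum. On that footing we write down a barrier in electronic energy above the reactant at its lowest located minimum at ωB97M-V/def2-TZVP//B3LYP-D3(BJ)/def2-SVP in the gas phase that comes to 28.2 kcal/mol.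

One molecule stands on the left of the arrow. Beside that entry we also write down a barrier in electronic energy above the minimum at the reactant end of the path at ωB97M-V/def2-TZVP//B3LYP-D3(BJ)/def2-SVP in the gas phase that comes to 28.2 kcal/mol.

Next we hold the structures still and change the method. On the geometries optimised at B3LYP-D3(BJ)/def2-SVP, the saddle point's and those of the minima on both sides, the barrier in electronic energy above the reactant at its lowest located minimum in the gas phase comes to 28.7 kcal/mol at B3LYP-D3(BJ)/def2-SVP, 25.6 kcal/mol at B3LYP-D3(BJ)/def2-TZVP, 29.5 kcal/mol at ωB97X-D/6-311+G(d,p) and 28.2 kcal/mol at ωB97M-V/def2-TZVP. We now take these entries one at a time against the level of the geometries. Set against B3LYP-D3(BJ)/def2-SVP, B3LYP-D3(BJ)/def2-TZVP//B3LYP-D3(BJ)/def2-SVP lowers the barrier, counted from the reactant at its lowest located minimum, by 3.1 kcal/mol, both in electronic energy in the gas phase. Set against B3LYP-D3(BJ)/def2-SVP, ωB97X-D/6-311+G(d,p)//B3LYP-D3(BJ)/def2-SVP moves the barrier, counted from the reactant at its lowest located minimum, by 0.8 kcal/mol, which counts as about the same, both in electronic energy in the gas phase.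

Last comes the continuum, with two models for each of two media. We start with the first medium. Going from the gas phase to a conductor-like polarizable continuum model of acetonitrile at B3LYP-D3(BJ)/def2-SVP, in electronic energy, raises the barrier, counted from the reactant at its lowest located minimum, by 3.6 kcal/mol, and going from the gas phase to the SMD (solvation model based on density) continuum model of acetonitrile at B3LYP-D3(BJ)/def2-SVP, in electronic energy, raises the barrier, counted from the reactant at its lowest located minimum, by 4.8 kcal/mol. Now we turn to the second medium. Going from the gas phase to a conductor-like polarizable continuum model of toluene at B3LYP-D3(BJ)/def2-SVP, in electronic energy, raises the barrier, counted from the reactant at its lowest located minimum, by 1.9 kcal/mol, and going from the gas phase to the SMD (solvation model based on density) continuum model of toluene at B3LYP-D3(BJ)/def2-SVP, in electronic energy, raises the barrier, counted from the reactant at its lowest located minimum, by 3.1 kcal/mol.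

Where does the step lead? The step shows a reaction energy in electronic energy between the minima at the two ends of the path at ωB97M-V/def2-TZVP//B3LYP-D3(BJ)/def2-SVP in the gas phase that comes to 12.6 kcal/mol. The path also shows a reaction energy in electronic energy between the minima at the two ends of the path at B3LYP-D3(BJ)/def2-SVP in the gas phase that comes to 19.5 kcal/mol.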